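`Cc1oc(-c2ccccc2)c[c:6]1[C:3]([N:5]([CH2:2]c1ccccn1)[CH2:4][C:1](=O)O)=[O:7]`

Start with what surrounds the bond you care about. On the carbon side stand O7 and C6, a furan ring carbon with a methyl group on its neighbour, and that furan also carries a phenyl ring at its far end. On the nitrogen side stand C2, a methylene group holding a pyridine ring, and C4, a methylene group holding the carboxylic acid through C1. Here is the whole molecule: `Cc1oc(-c2ccccc2)c[c:6]1[C:3]([N:5]([CH2:2]c1ccccn1)[CH2:4][C:1](=O)O)=[O:7]`. Which bond moves? C3-N5, which joins the carbonyl carbon to the amide nitrogen. What happens there? The step is a turn around the carbon-nitrogen bond in a tertiary amide. You will hear the forecast first and then the calculation. Structures and energies were computed with a neural network potential named OrbMol v2.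

The forecaster had the drawing, the type of step and a note on the start, and no number. It reasoned that the partial double-bond character of C3-N5 set the barrier, and that at the saddle point the nitrogen lone pair would leave the carbonyl, let N5 pyramidalize and stretch the axis to a nearly single bond. It placed the barrier below that of a simple dialkyl amide, as the electron-rich furan already donated into the carbonyl and the methyl beside C6 crowded the planar start more than the saddle point. It also took the methylene groups on N5 to weaken nitrogen donation a little, and it saw no outside stabilization for the polar ground state of an isolated molecule. For the end it noted that the two planar forms differed only in which methylene group lay beside O7. The groups were of similar size, and the acid could reach the pyridine nitrogen in either form, or O7 with C4 beside it. It therefore settled on a near tie, with the end slightly higher.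

What did the calculation find? C2 and C4 trade places: C2 is on the side of O7 before the turn, C4 after the turn. And the axis? C3-N5 runs from 1.37 Å before the turn to 1.44 Å in the transition structure and to 1.37 Å after the turn. The total of the bond angles around N5 is 359° before the turn, about 340° at the saddle and 359° after the turn. C3-C6 passes from 1.48 Å before the turn to 1.46 Å in the transition structure and to 1.49 Å after the turn. At the transition state both groups on N5 lean toward O7, one on each face of the carbonyl plane. At the saddle point the torsion O7-C3-N5-C4 comes to 66°; it is about 160° before the turn and about 5° after the turn. The dihedral angle O7-C3-N5-C2 goes from about -5° through -65° at the saddle point to about -165°. A turn about C6-C3 comes with the motion. N5-C4 turns as well on the way. Before the turn the torsion C3-N5-C4-C1 is about 110°, at the saddle point 165°, after the turn about 110°.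

What does the climb cost? Gas-phase electronic energy is meant, measured from the first minimum, unless noted. The path crosses a saddle point 15.8 kcal/mol above the start in electronic energy and carries a free energy barrier of 15.5 kcal/mol at 298 K and one atmosphere (Grimme's treatment of low modes). The path was traced from a single initial conformer. The second minimum sits 2.2 kcal/mol above the first in electronic energy. From that minimum you face a barrier of 13.6 kcal/mol in electronic energy for the way back. Only one of the two ways over the top was computed. In free energy at 298 K, the end minus the start is 1.2 kcal/mol. OrbMol v2 imitates ωB97M-V/def2-TZVPD.

How did the forecast fare? The forecast of 14.0 kcal/mol for the barrier in electronic energy was 1.8 kcal/mol too low. On the end minus the start in electronic energy the forecaster said 0.5 kcal/mol, which is 1.7 kcal/mol too low. The forecast of 1.44 Å for the axis at the transition state met the computed value.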